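What the forecaster could see was the structures, the bonds that change, the level and the medium; what it could not see was any number of the calculation. The step as drawn runs `CCC(=O)[CH2:8][c:6]1[n:2][o:7][c:9](=O)[o:3]1>>CCC(=O)[CH2:8][N:2]=[C:6]=[O:3].O=[C:9]=[O:7]`. As drawn, from left to right, this step is a loss of carbon dioxide from a dioxazolone to an isocyanate (the Lossen type). On the left stands a five-membered ring of C6, N2, O7, C9 and O3, with a carbonyl oxygen on C9. C6 carries C8, a methylene carbon that is joined to the ketone group. On the right, C8 is bound to N2, N2 is bound to C6, and C6 is bound to O3, while C9 and O7 have left as carbon dioxide. Three bonds break, N2-O7, C9-O3 and C8-C6, and one forms, C8-N2.

The forecaster thought that the departure of carbon dioxide and the weak nitrogen-oxygen bond should drive the step. The forecaster reasoned that this change of bonds should cost reorganization. It thought the ketone would make C8 a slightly poorer migrating group, and that this should raise the barrier a little. It expected a barrier above simple pericyclic values but below a homolytic cleavage of the nitrogen-oxygen bond. The forecaster judged the nitrogen-oxygen bond the weakest, so N2-O7 should be clearly stretched at the transition state. The forecaster expected C9-O3 only to begin lengthening at that point, since the carbonyl on C9 should keep it strong until the rupture of N2-O7 had progressed. The migration of C8 should be partly developed, and the new bond should only be beginning. The forecaster pictured a transition state midway between reactant and products.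

One convention comes before any energy: what follows is electronic energy at PBE0-D3(BJ)/def2-TZVP on geometries from B3LYP-D3(BJ)/def2-SVP in the gas phase wherever nothing else is named, with each barrier counted from the minimum at the reactant end of the path. How high is the step? The calculation yields a 43.6 kcal/mol barrier in electronic energy above the minimum at the reactant end of the path at PBE0-D3(BJ)/def2-TZVP//B3LYP-D3(BJ)/def2-SVP in the gas phase. The blind forecast of 36.0 kcal/mol for the barrier in electronic energy above the minimum at the reactant end of the path at PBE0-D3(BJ)/def2-TZVP//B3LYP-D3(BJ)/def2-SVP in the gas phase lies 7.6 kcal/mol under the calculated value. The step as a whole carries a reaction energy of -37.1 kcal/mol in electronic energy between the minima at the two ends of the path at PBE0-D3(BJ)/def2-TZVP//B3LYP-D3(BJ)/def2-SVP in the gas phase.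

The geometry comes next. For the nitrogen-oxygen bond, the optimised structures have N2-O7 measuring 1.41 Å at the reactant end of the path and then N2-O7 measuring 1.92 Å at the transition state. The forecast of 1.95 Å for N2-O7 is 0.03 Å longer than the calculated value and counts as a hit. The ring bond between C9 and O3 appears as C9-O3 measuring 1.39 Å at the reactant end of the path and then C9-O3 measuring 2.21 Å at the transition state. The forecast of 1.60 Å for C9-O3 is 0.61 Å shorter than the calculated value. Around the migrating carbon, the computed geometries contain C8-C6 measuring 1.48 Å at the reactant end of the path and then C8-C6 measuring 1.56 Å at the transition state. The new bond shows up as C8-N2 measuring 2.20 Å and then C8-N2 measuring 1.42 Å at the product end of the path.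

How far has each bond come at the saddle point? One definition is needed here. By bond order is meant the Wiberg bond order in the IAO basis, by charge the IAO charge, at B3LYP-D3(BJ)/def2-SVP. On the ring oxygen O3, the calculation places -0.30 e on O3 at the reactant end of the path and then -0.49 e on O3 at the transition state. On O7 the corresponding values are -0.21 e on O7 at the reactant end of the path and then -0.29 e on O7 at the transition state. The two bonds that lose their ring positions on the way to carbon dioxide and the isocyanate are the natural place to begin: N2-O7 stands at 64% of its change in bond order, and C9-O3 stands at 84% of its change in bond order. At the transition state, C9-O3 is further along than N2-O7. For the migrating carbon, C8-C6 stands at 19% of its change in bond order at the transition state, and C8-N2 stands at 13% of its change in bond order. The two remaining bonds of note carry a bond order of 1.52 for C6-O3 and a bond order of 1.69 for O7-C9. Along the path the bonds change in one stage. The four forming and breaking bonds have made 45% of their change in bond order on average at the transition state, with a synchronicity of 0.57 at the transition state. The blind forecast that the transition state would be central holds: the saddle point is central.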